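Study notes on this one step. Start at the reactant end of the path, with every bond still as drawn: `COC(=O)[C:3]#[N+:6][N-:4]C.C[C:9]#[C:5]C1OCCO1>>COC(=O)[c:3]1[n:6][n:4](C)[c:5](C2OCCO2)[c:9]1C`.

The step drawn here, read from left to right, is a 1,3-dipolar cycloaddition of a nitrile imine to an alkyne.

The left partner, `COC(=O)[C:3]#[N+:6][N-:4]C`, is a short chain. The methyl ester group sits on C3, and C3 is drawn triple-bonded to N6, which carries the formal plus charge. N6 is joined to N4, which carries the formal minus charge and a methyl group. The right partner, `C[C:9]#[C:5]C1OCCO1`, has its triple bond between C9 and C5. C9 carries a methyl group. C5 carries a five-membered ring with two oxygens, attached through the carbon that stands between them.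

Two bonds form: C3-C9 and N4-C5. Read off the drawing, the methyl-bearing carbon C9 joins the ester-bearing C3, and N4 joins the ring-bearing C5. The product, `COC(=O)[c:3]1[n:6][n:4](C)[c:5](C2OCCO2)[c:9]1C`, has a new five-membered ring made of C3, N6, N4, C5 and C9. N6 takes neither new bond and stands between C3 and N4. The ester group stays on C3, the methyl group on N4, and the ring with the two oxygens on C5. The drawn triple bonds C3-N6 and C9-C5 both stand in the new ring in the product.

What I want from this path: the place of the transition state, the height of the climb, and the state of C3-C9 and N4-C5 there.

The setting, unless another is named: electronic energy, B3LYP-D3(BJ)/def2-SVP, the gas phase, with a barrier measured from the complex of the two partners. Bond orders are Wiberg bond orders in the IAO basis.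

Where along the path does the transition state lie? The transition state comes at 21% of the stretch of the path in which the bonds change.

How high is the climb to it? The calculation gives a barrier of 11.3 kcal/mol at B3LYP-D3(BJ)/def2-SVP in the gas phase, in electronic energy, above the complex of the two partners, and beside it stands a barrier of 12.7 kcal/mol at ωB97M-V/def2-TZVP//B3LYP-D3(BJ)/def2-SVP in the gas phase, in electronic energy, above the complex of the two partners.

How far apart do C3 and C9 stand there, and N4 and C5? Once 21% of the stretch of the path in which the bonds change lies behind, the electronic energy at B3LYP-D3(BJ)/def2-SVP in the gas phase has come to 11.3 kcal/mol above the complex of the two partners; C3-C9 measures 2.34 Å (bond order 0.22), N4-C5 measures 2.42 Å (0.17).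

Early or late, going by the bond orders of the two forming bonds? At the transition state the two forming bonds stand, on average, at 16% of their change in bond order; under 40% counts as early and over 60% as late, so it is early; the per cent of the stretch measures something else, the place on the way. The path has a single stage.

Next stop on the path: C3, C9, N4 and C5 again. Once 76% of the stretch of the path in which the bonds change lies behind, the electronic energy at B3LYP-D3(BJ)/def2-SVP in the gas phase has come to 41.5 kcal/mol below the complex of the two partners; C3-C9 measures 1.58 Å (bond order 1.05), N4-C5 measures 1.81 Å (0.86).

The point at 76% of that stretch is not the path's end: its energy stands 63.9 kcal/mol above the minimum at the product end of the path. The step as a whole carries a reaction energy of -105.4 kcal/mol at B3LYP-D3(BJ)/def2-SVP in the gas phase, in electronic energy, between the minima at the two ends of the path.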